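The question is which bonds change in this step, and what its barrier says for a further step of the same class. The step as drawn is `CC(=O)[N-:8]/[N+:7](C)=[N:3]/C.C/[CH:9]=[CH:1]/CC#N>>CC(=O)[N:8]1[N:7](C)[N:3](C)[C@H:1](CC#N)[C@H:9]1C`. The step drawn here, read from left to right, is a 1,3-dipolar cycloaddition of an azimine to an alkene. The azimine is a chain of three nitrogens, N8, N7 and N3. N8 bears an acetyl group and carries the formal negative charge. N7, the middle atom, bears a methyl group and carries the formal positive charge. N3 bears a methyl group and is joined to N7 by a double bond. In the alkene, C1 and C9 are joined by a double bond drawn trans. C9 bears a methyl group and one hydrogen, and C1 bears one hydrogen and a cyanomethyl group. Two bonds form, N3-C1 and N8-C9. N3-N7 drops to a single bond, and C1-C9 drops to a single bond. The product has a new five-membered ring of three nitrogens and two carbons, and its formal charges are gone. The transition state has the exo shape, the reference group being the methyl group on C9. The two barriers told here count from the separated molecules; in this class two molecules meet at the saddle point; all at B3LYP-D3(BJ)/def2-SVP, geometries and harmonic frequencies too, as ideal gases at 298.15 K and 1 atm each. To reach a free energy of activation the electronic barrier is corrected for zero-point energy, for thermal enthalpy and, through minus the temperature times its change, for entropy. For this step the calculation gives 6.7 kcal/mol in electronic energy and 23.0 kcal/mol in free energy: its correction is +16.3 kcal/mol. The entropy term alone comes to +15.4 kcal/mol: at the saddle point two molecules move as one unit, and free motion has turned into vibration. Among 198 steps of this class the correction runs from +14.1 kcal/mol to +16.4 kcal/mol in four cases of five, with +15.4 kcal/mol as its median; the step told here lies inside that range. To estimate a further step of this class, add 15.4 kcal/mol to its electronic barrier and expect to be within 1.3 kcal/mol, as for at least four in five counted steps. For this step the sum is 22.1 kcal/mol, the computed barrier 23.0 kcal/mol: a gap of 0.9 kcal/mol, inside the margin. This step's electronic barrier is better taken from ωB97M-V/def2-TZVP, which on the same geometries gives 14.6 kcal/mol.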